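Question: for the ring opening `O/N=[c:8]1\[c-:2][n+:9]1O>>ON=[C:8]=[C:2]=[N:9]O`, how high is the barrier at the level of the geometries, and what do the other levels give on those same geometries?

Answer. Start with the reactant as drawn, `O/N=[c:8]1\[c-:2][n+:9]1O`. It holds a ring of three atoms: C8, C2 and N9. C8 carries, outside the ring, a double bond to an oxime nitrogen, which in turn bears a hydroxyl group. C2 has no substituent at all and is drawn with a negative formal charge. N9 bears a hydroxyl group of its own and is drawn with a positive formal charge. The molecule as a whole is neutral.

The product, `ON=[C:8]=[C:2]=[N:9]O`, is an open chain. C8 and C2 stand in its middle, each nitrogen stands at one side of them, and each nitrogen keeps its hydroxyl group. The formal charges are gone. Setting the two drawings side by side shows what must happen: N9-C8 breaks, and this is the only bond that is lost. No new bond is made between atoms that were apart. C2 stays joined to both neighbours, and C2-C8 gains double-bond character. At the saddle point the reacting atoms form a ring of three atoms.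

The saddle point and the minima on both sides of it were optimised at B3LYP-D3(BJ)/def2-SVP in the gas phase, and every other level is a single point on those structures. For the convention of the energies: unless something else is named, an energy here is an electronic energy at B3LYP-D3(BJ)/def2-SVP in the gas phase, and a barrier is counted from the minimum at the reactant end of the path.

How high is the climb to the point where the ring opens, and how much energy is set free once the chain is reached? At the geometries' own level the step has a 10.3 kcal/mol barrier in electronic energy above the minimum at the reactant end of the path at B3LYP-D3(BJ)/def2-SVP in the gas phase. The chain is reached with a reaction energy of -45.8 kcal/mol in electronic energy between the minima at the two ends of the path at B3LYP-D3(BJ)/def2-SVP in the gas phase.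

What is found when the dispersion term is left out and the basis set is kept? The single points yield a 10.1 kcal/mol barrier in electronic energy above the minimum at the reactant end of the path at B3LYP/def2-SVP//B3LYP-D3(BJ)/def2-SVP in the gas phase. As for the shift, set against B3LYP-D3(BJ)/def2-SVP, B3LYP/def2-SVP//B3LYP-D3(BJ)/def2-SVP moves the barrier, counted from the minimum at the reactant end of the path, by 0.2 kcal/mol, which counts as about the same, both in electronic energy in the gas phase. Between the two ends they yield a reaction energy of -46.2 kcal/mol in electronic energy between the minima at the two ends of the path at B3LYP/def2-SVP//B3LYP-D3(BJ)/def2-SVP in the gas phase.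

Next come the two levels with the other basis set. One of them assigns the opening a 14.6 kcal/mol barrier in electronic energy above the minimum at the reactant end of the path at M06-2X/def2-TZVP//B3LYP-D3(BJ)/def2-SVP in the gas phase. Here, set against B3LYP-D3(BJ)/def2-SVP, M06-2X/def2-TZVP//B3LYP-D3(BJ)/def2-SVP raises the barrier, counted from the minimum at the reactant end of the path, by 4.3 kcal/mol, both in electronic energy in the gas phase. For the whole step it has a reaction energy of -37.1 kcal/mol in electronic energy between the minima at the two ends of the path at M06-2X/def2-TZVP//B3LYP-D3(BJ)/def2-SVP in the gas phase.

The remaining level puts the saddle point at a 12.1 kcal/mol barrier in electronic energy above the minimum at the reactant end of the path at ωB97M-V/def2-TZVP//B3LYP-D3(BJ)/def2-SVP in the gas phase. The chain comes with a reaction energy of -37.8 kcal/mol in electronic energy between the minima at the two ends of the path at ωB97M-V/def2-TZVP//B3LYP-D3(BJ)/def2-SVP in the gas phase. As for its shift, set against B3LYP-D3(BJ)/def2-SVP, ωB97M-V/def2-TZVP//B3LYP-D3(BJ)/def2-SVP raises the barrier, counted from the minimum at the reactant end of the path, by 1.8 kcal/mol, both in electronic energy in the gas phase.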